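Reading the drawing, `C[C:3]1=[N+:6]([O-:8])CCC1.C[N:1]=[CH2:2]>>C[C@@:3]12CCC[N:6]1[O:8][CH2:2][N:1]2C`: a methyl group sits on C3, a methyl group sits on N1, C2 is a methylene end with two hydrogens, and O8 stands on N6 outside the ring. As drawn, from left to right, this step is a 1,3-dipolar cycloaddition of a nitrone to an imine.

The nitrone is `C[C:3]1=[N+:6]([O-:8])CCC1`, a five-membered ring of C3, N6 and three methylene carbons. C3 and N6 are joined by a double bond inside that ring. N6 carries the formal positive charge, and O8, bound to N6 alone, carries the formal negative one. Beyond N6, C3 has its methyl group and a ring methylene as neighbours. The imine is `[CH2:2]=[N:1]C`, an open chain of three heavy atoms, with N1 and C2 joined by a double bond.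

The three atoms C3, N6 and O8 make up the nitrone's reacting unit, with C3 and O8 as its ends. The pairing as drawn puts the imine nitrogen on the ring carbon and the imine carbon on the oxygen. C3-N1 forms as a new bond, and O8-C2 forms as a new bond. C3-N6 drops to a single bond, and N1-C2 drops to a single bond. The transition state of this step has the exo shape.

New in the product `C[N:1]1[CH2:2][O:8][N:6]2CCC[C@@:3]12C` is a five-membered ring of C3, N1, C2, O8 and N6, fused to the old ring at C3 and N6. The formal charges on N6 and O8 are gone. C3 now bears its methyl group, a ring methylene, N6 and N1, and it is a stereocentre as drawn. C2 now stands as a methylene between N1 and O8.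

Gas phase, electronic energies, barriers from the separated molecules; the geometries come from B3LYP-D3(BJ)/def2-SVP. Between B3LYP-D3(BJ)/def2-SVP and ωB97M-V/def2-TZVP this step's barrier moves by +2.4 kcal/mol: from 12.1 kcal/mol to 14.5 kcal/mol. Of its class 47 steps are computed alike: for them that move has a median of +3.1 kcal/mol, and eight of ten lie between +2.1 kcal/mol and +4.1 kcal/mol: this step lies inside that span. The barrier at B3LYP-D3(BJ)/def2-SVP with the class's median added came within 1.0 kcal/mol of the barrier at ωB97M-V/def2-TZVP in eight of ten or more of these steps: allow for as much on a next step of the class. This step's own sum, 15.2 kcal/mol, misses its barrier at ωB97M-V/def2-TZVP by 0.7 kcal/mol: within the allowance; with nothing added the two barriers lie 2.4 kcal/mol apart; this step is one of the 47 steps counted.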